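How does the azimine in this reaction join onto the alkyne, and what does the calculation say about the energy of the step?

Let us begin at the reactant end of the path and simply read the two molecules. The reaction as drawn, with labels on the reacting atoms, is `C/[N:7]=[N+:6](\C)[N-:2]C(=O)C(F)(F)F.c1csc([C:5]#[CH:4])c1>>C[N:7]1[N:6](C)[N:2](C(=O)C(F)(F)F)[C:5](c2cccs2)=[CH:4]1`. On the left stands a chain of three nitrogen atoms, N7, N6 and N2. N7 carries a methyl group and is joined by a double bond to N6. N6 carries the second methyl group and the formal positive charge. N2 carries the formal negative charge and a trifluoroacetyl group, bonded through its carbonyl carbon. The other molecule is a terminal alkyne: C5 bears a thiophene ring, C4 bears a hydrogen, and a triple bond joins the two carbons.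

As drawn, from left to right, this step is a 1,3-dipolar cycloaddition of an azimine to an alkyne.

Now compare the two sides of the arrow. On the right, C4 is bonded to N7 and C5 to N2, so two new bonds form, N7-C4 and N2-C5. The drawn product holds a five-membered ring. Going round it, we meet N7, N6, N2, C5 and C4. N7-N6 drops to a single bond, and C4-C5 is drawn as a double bond on the right. Both methyl groups stay where they were, the trifluoroacetyl group stays on N2, and the thiophene ring stays on C5.

Two conventions for the walk along the path come next. Energies are given in electronic energy at B3LYP-D3(BJ)/def2-SVP in the gas phase, unless something else is named, and a barrier is counted from the complex of the two partners. By bond order is meant the Wiberg bond order in the IAO basis, by charge the IAO charge.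

Now take the path itself and keep your eye on the pairs N7 with C4 and N2 with C5: at 26% of the stretch of the path in which the bonds change the electronic energy at B3LYP-D3(BJ)/def2-SVP in the gas phase is 12.8 kcal/mol above the complex of the two partners, with N7-C4 at 2.14 Å (bond order 0.26), N2-C5 at 2.52 Å (0.13).

Where does the transition state lie? The transition state comes at 35% of the stretch of the path in which the bonds change. Judged by how far the bond changes have come, the transition state is early. Along the path the bonds change in one stage.

How high does the transition state stand? The calculation gives a barrier of 13.8 kcal/mol in electronic energy above the complex of the two partners at B3LYP-D3(BJ)/def2-SVP in the gas phase, beside a barrier of 18.8 kcal/mol in electronic energy above the complex of the two partners at ωB97M-V/def2-TZVP//B3LYP-D3(BJ)/def2-SVP in the gas phase.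

Then return to the pairs N7 with C4 and N2 with C5: at 74% of the stretch of the path in which the bonds change the electronic energy at B3LYP-D3(BJ)/def2-SVP in the gas phase is 10.2 kcal/mol below the complex of the two partners, with N7-C4 at 1.45 Å (bond order 1.05), N2-C5 at 1.99 Å (0.60).

At 74% of that stretch the path is not yet at its end: the energy there lies 39.6 kcal/mol above the minimum at the product end of the path. The whole step has a reaction energy in electronic energy between the minima at the two ends of the path at B3LYP-D3(BJ)/def2-SVP in the gas phase that comes to -49.8 kcal/mol.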